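`C/[N:5]=[CH:4]/[O:6][c:9]1ccccn1>>C[N:5]([CH:4]=[O:6])[c:9]1ccccn1`

`C/[N:5]=[CH:4]/[O:6][c:9]1ccc(F)cn1>>C[N:5]([CH:4]=[O:6])[c:9]1ccc(F)cn1`

The two reactions drawn here belong to one class: read from left to right, each is a Chapman rearrangement.

The single change between the two structures is one ring substituent: the hydrogen member carries a hydrogen atom on a ring carbon where the fluoro member carries a fluorine atom. Each reactant holds a six-membered pyridine ring with one ring nitrogen. In both members, C9 is the ring carbon bonded to that nitrogen and to O6. O6 is in turn bonded to C4, a carbon that bears one hydrogen atom and is drawn with a double bond to N5, and N5 carries a methyl group. In both reactions C9-N5 forms and C9-O6 breaks, so the ring passes from oxygen to nitrogen. C4-N5 drops to a single bond, and O6-C4 rises to a double bond. In the fluoro member, the fluorine atom stands across the ring from C9, three bonds away by either route around the ring. Its carbon takes no part in the bond changes and is bonded to no reacting atom. Each product is a formamide: N5 bears the methyl group, C4 and the ring, attached through C9, while C4 keeps its hydrogen atom. The fluoro member's product has the fluorine atom on the same ring carbon.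

The numbers compared are electronic energies at B3LYP-D3(BJ)/def2-SVP; both members' barriers are counted from the reactant at its lowest located minimum; the geometries come from the gas phase for both media; gaps of 1.0 kcal/mol or less are left uncalled. In the gas phase the calculation gives 40.0 kcal/mol for the hydrogen member and 41.1 kcal/mol for the fluoro member; the gap is 1.1 kcal/mol, and the lower barrier is the hydrogen member's. For the hydrogen member the barrier in a conductor-like polarizable continuum model of acetonitrile is 37.8 kcal/mol, for the fluoro member it is 38.6 kcal/mol; at 0.8 kcal/mol apart the two are too close to call. Going from the gas phase to the conductor-like model of acetonitrile, the barrier of the hydrogen member moves by -2.2 kcal/mol, that of the fluoro member by -2.5 kcal/mol; the gap, the fluoro member's barrier less the hydrogen member's, goes from +1.1 kcal/mol to +0.8 kcal/mol: a move of 0.3 kcal/mol. For the 178 pairs counted in this class, which 132 reactions make up, a barrier's move has a median size of 2.1 kcal/mol, a gap's move one of 0.7 kcal/mol, and eight of ten gaps move by no more than 1.6 kcal/mol; among the 99 pairs with a called gap in the gas phase the order is the same in the conductor-like model of acetonitrile for 77, the other way round for none and too close to call for 22; this pair is among those counted. With a further pair of the class in view, the gap in the gas phase carries over to the conductor-like model of acetonitrile as it is, within 1.6 kcal/mol in eight cases of ten; the barriers themselves move at least twice as far: 2.1 kcal/mol in the median against 0.7 kcal/mol; the 1.6 kcal/mol comes from the spread of the gaps' moves and holds nothing of the error of the continuum model. For this pair the gap's move is 0.3 kcal/mol: within the 1.6 kcal/mol of eight in ten; the order of the two is called in the gas phase and too close to call in the conductor-like model of acetonitrile.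

How often such an estimate holds was counted on some computed cases of the class; for further cases it may hold less often.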